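The forecaster saw only the structures, the bonds that change, the level and the medium, and it saw no number of the calculation. The reaction as drawn is `C1CCCC(O)(C[N:7](CC(=O)N2[C@H](C3CCOCC3)c3ccccc3CC2)CCC[CH2:9][Br:3])C1>>C1C(C[N+:7]2(CC(=O)N3[C@H](C4CCOCC4)c4c(cccc4)CC3)CCC[CH2:9]2)(O)CCCC1.[Br-:3]`. In kind, the step is a ring closure in which an amine drives out bromide from its own chain. The reactant is a neutral tertiary amine: N7 bears the four-carbon chain that ends in C9 and Br3, a methylene attached to a hydroxycyclohexane ring, and a methylene attached to the amide carbonyl. N7-C9 forms and C9-Br3 breaks. The cationic product holds a new five-membered ring, and bromide stands beside it.

From these structures the forecaster reasoned that a neutral molecule must become a separated ion pair in the gas phase. It reasoned that this change should cost energy, with considerable charge building up on the leaving bromine. The forecaster expected C9-Br3 to be strongly stretched beyond its normal length at the saddle point. N7-C9 should also be fairly advanced there, yet clearly longer than a finished bond. The forecaster expected the tether to bend the attack angle somewhat, and it thought the neighbouring carbonyl slightly lowered the nucleophilicity of N7. Both features should push the barrier up. The forecaster argued that the hydroxyl group and the polar amide group could stabilise the emerging bromide from within, which should lower the barrier noticeably. A contact between the hydroxyl group and N7 in the reactant would be lost, and that could work the other way. The forecaster then judged the barrier and both distances from the balance of these effects.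

Both energies and geometries come from OrbMol v2, a neural network potential. Gas-phase electronic energy is meant, counted from the starting minimum. The calculation yields a barrier that comes to 28.6 kcal/mol. The blind forecast of 24.0 kcal/mol for the barrier proved 4.6 kcal/mol too low. The energy balance of the step appears as a -5.7 kcal/mol reaction energy between the path's two minima, where the products lie together as an ion pair. At this level, and with the ions still together, the guess that forming the ion pair would cost energy did not hold. The barrier belongs to a single initial conformer.

Next come the two changing bonds. The Wiberg bond orders are those of GFN2-xTB. The saddle point structure presents N7-C9 with a bond order of 0.37 in the transition structure, alongside C9-Br3 with a bond order of 0.51. Now the distances, beginning with the bond to bromine. The optimised structures have C9-Br3 of length 1.95 Å at the path's start and C9-Br3 measuring 2.54 Å at the transition state. The forecast of 2.60 Å for C9-Br3 came out 0.06 Å too long. For the bond to nitrogen, the geometries show an N7-C9 distance of 2.03 Å in the transition structure and N7-C9 measuring 1.52 Å at the path's end. The blind guess of 2.05 Å for N7-C9 in the transition state came out 0.02 Å too long. The potential was fitted to ωB97M-V in def2-TZVPD.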